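How far along its path does the saddle point of this step lie, and does that go with the other steps of its class?

Let us start with what the drawing itself gives us and leave the energies for the end. The step as drawn is `C[C:8](=[CH2:6])[C:9](C)=[O:5].C1C[CH:1]=[CH:7]O1>>C[C:8]1=[C:9](C)[O:5][C@H:1]2CCO[C@H:7]2[CH2:6]1`.

Take the left partner, `[CH2:6]=[C:8](C)[C:9](C)=[O:5]`, and walk along its chain of four reacting atoms: C6, C8, C9, O5. C6 is a bare methylene end, with two hydrogens and no other group. C8 carries a methyl group and is joined to C6 by a double bond. C9 carries a second methyl group and is joined to O5 by a double bond, so C9 is a ketone carbon. A single bond links C8 and C9. Now the right partner, `[CH:1]1=[CH:7]OCC1`: a five-membered ring with one oxygen atom and a double bond between C1 and C7. Each of C1 and C7 carries one hydrogen. C7 is bonded directly to the ring oxygen, and C1 is bonded to a ring methylene group.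

The step drawn here, read from left to right, is a hetero-Diels-Alder reaction of a heterodiene with an alkene.

Which atoms do what? The ends of the heterodiene are C6 and O5, and the alkene offers C7 and C1. Two bonds form: C6-C7 joins the methylene end to the carbon bearing the ring oxygen, and O5-C1 joins the ketone oxygen to the carbon bearing the ring methylene group. Inside the heterodiene, C8-C9 rises to a double bond, while C6-C8 drops to a single bond and C9-O5 drops to a single bond. In the alkene, C7-C1 drops to a single bond.

The product is `C[C:8]1=[C:9](C)[O:5][C@H:1]2CCO[C@H:7]2[CH2:6]1`. Its new ring has six members, C6, C7, C1, O5, C9 and C8, and it shares the C7-C1 bond with the old five-membered ring. The two methyl groups now stand on the double bond between C8 and C9, and C6 is a ring methylene group between C8 and C7.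

At the saddle point the reacting atoms form a ring of six atoms, and the shape is exo. What remains is how far C6-C7 and O5-C1 have come at that point, and where this step stands among its like.

At B3LYP-D3(BJ)/def2-SVP in the gas phase: electronic energies, counted from the complex of the two partners; a bond's progress is the share made of its change in Wiberg bond order between the path's two ends. 27.7 kcal/mol up to the saddle point, -19.4 kcal/mol from end to end of the path. The saddle point has C6-C7 at 2.03 Å (bond order 0.46) and O5-C1 at 2.11 Å (bond order 0.32). The 165 steps of its class, computed alike, have a median of 35% for how far the two forming bonds have come at the saddle point, and eight of ten lie between 28% and 42%; here it is 41% on the mean: this step lies at the upper edge of that span. These steps split at their median reaction energy, -29.0 kcal/mol: the more downhill half has its saddle points at a median of 30%, the other half at 39%: in this class the bonds have come less far at the saddle points of the more downhill steps; this step is of the less downhill half. Beside two other classes computed alike, from the most downhill on, each with its median reaction energy and the median of how far the bonds have come at its saddle points: a loss of carbon dioxide from a dioxazolone to an isocyanate (the Lossen type), 65 steps: -46.0 kcal/mol, 45%; this step's class, 165 steps: -29.0 kcal/mol, 35%; a loss of dihydrogen from a five-membered ring (a 1,4-elimination across the ring), 128 steps: +10.1 kcal/mol, 47%. Over the steps of this step's class the bond in C6-C7's place is the further along at the saddle point in 63 of every 100, the one in O5-C1's place in 0; in 37 the two are level or no call can be made; for this step no call can be made.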